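The bonds to be made and broken can be read off the drawn reaction, `Cl[C:2](=[CH2:3])[CH:5]=[O:8].C1C[CH:9]=[CH:6]1>>Cl[C:2]1=[CH:5][O:8][C@@H:9]2CC[C@@H:6]2[CH2:3]1`. C3-C6 forms and O8-C9 forms: these are the two new bonds. Three double bonds of the reactants pay for them. C3-C2 drops to a single bond, C5-O8 drops to a single bond, and C6-C9 drops to a single bond. Each of these three atom pairs stays bonded, so nothing is broken outright. C2-C5, a single bond in the chlorinated aldehyde, rises to a double bond. Counting double bonds gives three on the left of the arrow and one on the right, and counting rings gives one on the left and two on the right.

The chlorinated aldehyde supplies a chain of four atoms, C3, C2, C5 and O8, with a double bond at each end and a single bond in the middle. Cyclobutene supplies C6 and C9, joined by its one double bond. Each end of the chain takes one alkene carbon: C3 bonds to C6 and O8 bonds to C9. C6 and C9 are equivalent as drawn, so it makes no difference which of them meets C3. The two methylene carbons of the four-membered ring take part in no bond change. C2 carries the chlorine on both sides of the arrow, C5 keeps its hydrogen, and C3 remains a methylene carbon. The product holds a new ring of six atoms, O8, C5, C2, C3, C6 and C9, fused to the four-membered ring through C6 and C9. Its one double bond joins C2, which bears the chlorine, to C5, which bears the ring oxygen. The six bond changes belong to the same step; at its saddle point the reacting atoms form a ring of six atoms, and the shape is endo.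

No structure was relaxed in a solvent: each number there rests on single points at the gas-phase geometries and is set against the gas phase; energies are electronic, at B3LYP-D3(BJ)/def2-SVP, the barrier counted from the complex of the two partners; 0.5 kcal/mol or less counts as about the same. For this endo saddle point the calculation gives a barrier of 17.1 kcal/mol in the gas phase. For acetonitrile, the conductor-like model lowers the barrier by 0.6 kcal/mol; SMD lowers it by 0.5 kcal/mol: the second counts as about the same as in the gas phase. For toluene, the conductor-like model lowers the barrier by 0.3 kcal/mol; SMD lowers it by 0.1 kcal/mol: both count as about the same as in the gas phase. Acetonitrile and toluene leave the barrier about where the other does, 0.3 kcal/mol apart, both in the conductor-like model. By charge is meant the IAO charge. As drawn, the labelled atoms are C2, C3, C5, C6, O8 and C9, and the bonds that change at them are C3-C6 and O8-C9, which form, C2-C5, which rises to a double bond, and C3-C2, C5-O8 and C6-C9, which each drop to a single bond. Signs aside, the labelled atoms bear 0.15 e less charge at the transition state than at the reactant end of the path. Take 100 steps computed alike whose labelled atoms bear over 0.10 e less charge, signs aside, at the transition state: acetonitrile in the conductor-like model lowers the barrier in 31 of them, leaves it about the same in 37 and raises it in 32; this step is among the 31 with the lower barrier; in SMD acetonitrile leaves this step's barrier about the same.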